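I begin with what the forecaster could see. It had the structures and the bonds that change. It had no number from the calculation. So I look at the same drawing.

`c1cc(ccc1-c1c(cnc(C)n1)CO[c:7]1ccc([c:8]([cH:1]1)F)-c1n(C2CCCCC2)c2c(cc(C(=O)O)cc2)n1)Cl.[CH3:5]>>C(O)(c1ccc2c(nc(n2C2CCCCC2)C2=CC=[C:7]([C@H:1]([CH3:5])[C:8]2F)OCc2c(nc(C)nc2)-c2ccc(cc2)Cl)c1)=O`

As drawn, the step is an attack of a small carbon radical on a carbon of a six-membered aromatic ring.

I read the labels. C1 is a ring carbon with one hydrogen. It lies between C7, which carries the ether oxygen, and C8, which carries fluorine. C5 is the carbon of the methyl radical. One bond forms: C1-C5. In the product, C1 bears both the methyl group and its hydrogen, and the ring has lost its aromatic drawing.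

Now the forecaster's reasoning, and I keep it apart from the numbers. The forecaster reasoned that the new carbon-carbon bond would outweigh what the ring gives up. It expected a real barrier all the same, since the ring should give up its stabilisation before the new bond pays much back. The forecaster assumed the addition of a methyl radical to plain benzene as its reference. It reasoned that the unpaired electron would spread over C7, C8 and the carbon para to C1. The oxygen and the fluorine should then offer some stabilisation. Polar effects should be small, and the flanking groups should add only a slight cost. The forecaster concluded that the barrier should sit slightly below the benzene reference. It pictured an early transition state.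

Now I need an energy. Gas-phase electronic energy is meant, counted from the isolated molecules. The energies and structures come from OrbMol v2, a neural network potential.

The height comes first. The calculation returns a barrier of 7.2 kcal/mol. The blind guess of 7.5 kcal/mol for the barrier was 0.3 kcal/mol too high. The path started from a single initial conformer.

Next I fix the overall balance. This step has a reaction energy of -17.0 kcal/mol, between the separate, relaxed molecules of the two sides.

Now the geometry, and I take the two ring bonds at C1. I read C8-C1 measuring 1.38 Å at the reactant end and C7-C1 measuring 1.39 Å at the path's reactant end. I set beside them C8-C1 measuring 1.41 Å at the saddle and C7-C1 measuring 1.42 Å at the saddle. Then I have C8-C1 of length 1.49 Å at the product end of the path and C7-C1 measuring 1.50 Å at the path's end.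

One bond remains, the new one. The computed structure has C1-C5 measuring 1.55 Å at the end of the path. At the transition state I find C1-C5 measuring 2.17 Å at the transition state. The forecast of 2.29 Å for C1-C5 proved 0.12 Å too long. The potential approximates ωB97M-V with def2-TZVPD. The energy of the separated reactants was raised by four tenths of a kcal/mol, a shift fitted to DFT on similar steps.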